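Notes to self on this step: `C[C:7]([CH3:4])(C)[O:9][C:3](N(c1ccc(cc1)Cl)c1oc(nn1)-c1ccc(cc1)C(C)(C)C)=[O:5]>>[CH2:4]=[C:7](C)C.c1(ccc(cc1)C(C)(C)C)-c1nnc(o1)N(c1ccc(cc1)Cl)[C:3](=[O:9])[OH:5]`.

The forecaster pictured the carbonyl oxygen O5 reaching back to pick H4 off a methyl group in one concerted act, with C7-O9 breaking in that same act. The drawing shows a loss of isobutene from a tert-butyl carbamate.

Reading the drawing: C3 is bonded to a nitrogen, to O5 and to O9. O9 joins C3 to the tertiary carbon C7, and C7 carries three methyl groups, one of which is C4 with H4 on it. That nitrogen also bears the chlorophenyl ring and the oxadiazole ring, and the oxadiazole ring bears a tert-butylphenyl group. Between the two sides of the arrow, O5-H4 forms, C7-O9 breaks and C4-H4 breaks. C3-O5 falls to a single bond, O9-C3 rises to a double bond and C7-C4 becomes double. The right side of the arrow holds isobutene and a carbamic acid.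

The forecaster reasoned that the transition state should be strongly asynchronous and polar, with the alkyl-oxygen bond stretched well ahead of the proton transfer. The forecaster pictured the tert-butyl fragment as an incipient tertiary cation paired with a carboxylate-like unit. The three alkyl substituents should stabilise that positive charge. The forecaster judged that the oxadiazole ring and the chlorophenyl group would pull the nitrogen lone pair away from the carbonyl. That should make the departing carbamate a better anion-like leaving group, and it should also make O5 a slightly weaker base. The forecaster concluded that these two effects would leave a net lowering of the barrier relative to a simple alkyl carbamate. The forecaster argued that the gas phase would offer nothing to stabilise the charge separation, and it reasoned that this would keep the barrier up. For the geometry, the forecaster expected C7-O9 to be greatly elongated to reflect the ion-pair character. H4 was expected to be roughly evenly shared, and O5-H4 should stand well short of completion.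

Over to the calculation. The source of both energies and geometries is a neural network potential named OrbMol v2. The potential was fitted to ωB97M-V in def2-TZVPD. Every electronic energy holds a correction from a small network taught on related steps at the potential's target DFT level. Energies are gas-phase electronic energy, counted from the starting minimum.

How high is the step? The climb comes out as a 40.0 kcal/mol barrier. The blind forecast of 37.0 kcal/mol for the barrier came out 3.0 kcal/mol too low. For the step as a whole, the computation yields an energy of reaction of 11.0 kcal/mol, from one end of the path to the other, where the products lie together as one complex. The barrier comes from one initial conformer.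

Now the saddle point itself, bond by bond. The Wiberg bond orders are those of GFN2-xTB. Around C3 the optimised structure shows a bond order of 1.37 for C3-O5 at the saddle and a bond order of 1.47 for O9-C3. Between the two alkene carbons sits a bond order of 1.36 for C7-C4.

The carbon side of the transfer has a C4-H4 distance of 1.09 Å at the reactant end of the path and C4-H4 measuring 1.24 Å at the saddle point. That bond carries a bond order of 0.56 for C4-H4.

On the oxygen side, the forming bond carries a bond order of 0.26 for O5-H4. The optimised structures set O5-H4 measuring 0.98 Å at the end of the path beside an O5-H4 length of 1.43 Å at the saddle point. The forecast of 1.32 Å for O5-H4 ended up 0.11 Å too short. By both bond order and distance, H4 lies further towards C4 at the saddle than the forecast of roughly even sharing had it.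

Last comes the breaking bond, with a bond order of 0.17 for C7-O9. The structures give C7-O9 at 1.47 Å at the start of the path and C7-O9 measuring 2.23 Å at the saddle. The forecast of 2.25 Å for C7-O9 ended up 0.02 Å too long. The electronic energies contain no zero-point energy, while a hydrogen moves in this step.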